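Which bonds have to be made and which have to be broken in `Clc1ccc([S@:5]([CH2:3][CH:9]=[CH2:4])=[O:8])cc1>>Clc1ccc([S:5][O:8][CH2:4][CH:9]=[CH2:3])cc1`? You have to make C4-O8 and break C3-S5.

The step drawn here, read from left to right, is a [2,3]-sigmatropic rearrangement of an allylic sulfoxide or selenoxide (the Mislow-Evans type).

What do you have on the left? You have an allyl aryl sulfoxide. S5 carries O8, a benzene ring with chlorine para to the sulfur, and the allyl chain through its methylene carbon C3. From C3 the chain runs to C9, which bears one hydrogen, and ends at the methylene end C4, with a double bond between C9 and C4. S5 is a stereocentre as drawn, with its configuration marked in the structure. Neither C3 nor C4 carries anything but hydrogen beyond its chain and sulfur bonds.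

And on the right? You have an allyl sulfenate ester, in which S5 and C4 are linked through O8. Which other bonds change as drawn? C4-C9 drops to a single bond, C9-C3 rises to a double bond, and S5-O8 drops to a single bond. C3 is now the methylene end of the alkene, and S5 has no stereo mark. How large is the ring of reacting atoms at the transition state? It has five atoms: S5, C3, C9, C4 and O8.

Each reaction energy is taken between the reactant and the product, each at its lowest located minimum; all energies are electronic energies in the gas phase; one set of geometries, optimised at B3LYP-D3(BJ)/def2-SVP, serves both levels.

From B3LYP-D3(BJ)/def2-SVP to ωB97M-V/def2-TZVP this step's reaction energy goes from -9.7 kcal/mol to 0.1 kcal/mol; that is a shift of +9.8 kcal/mol; the reaction energy's sign turns between the two levels.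

In this class, with 139 steps counted, the shift has its median at +8.8 kcal/mol; +2.1 kcal/mol to +10.7 kcal/mol holds eight of ten; this step, one of those counted, lies inside that span.

As to a further step of the class, its reaction energy at B3LYP-D3(BJ)/def2-SVP plus 8.8 kcal/mol stands for the one at ωB97M-V/def2-TZVP; 6.7 kcal/mol is the margin (how far that span reaches from its median); such a margin covers the move from one level to the other and says nothing of the error left at the second.

Worked on this step, -9.7 kcal/mol plus 8.8 kcal/mol makes -0.9 kcal/mol; the value computed at ωB97M-V/def2-TZVP is 0.1 kcal/mol; the two values lie 1.0 kcal/mol apart, inside the margin.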